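What does one acetoxy group do to a ring closure when it sits on the very carbon that has to bond to oxygen?

We have two drawings on the board. The hydrogen member is `[CH2:6]=[CH:1][CH:9]=[CH2:7].FC[CH:4]=[O:3]>>FC[C@@H:4]1[CH2:6][CH:1]=[CH:9][CH2:7][O:3]1`, where the diene `C=CC=C` meets the aldehyde `O=CCF`. Beside it stands the acetoxy member, `CC(=O)O/[CH:7]=[CH:9]/[CH:1]=[CH2:6].FC[CH:4]=[O:3]>>CC(=O)O[C@@H:7]1[CH:9]=[CH:1][CH2:6][C@@H:4](CF)[O:3]1`, with the diene `[CH2:6]=[CH:1]/[CH:9]=[CH:7]/OC(C)=O` and the same aldehyde. Reading the drawings, we see two bonds form, C6-C4 and C7-O3, and a ring of six atoms closes with one oxygen in it. In the same step, C1-C9 rises to a double bond, while C6-C1, C9-C7 and C4-O3 each drop to a single bond.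

Now let us find the change. C7 is the diene end that takes the oxygen, and C6 is the end that takes C4. In the hydrogen member C7 bears only hydrogens. In the acetoxy member one of those hydrogens is replaced by the acetoxy group. The change therefore sits directly on an atom that gains a bond, and the fluoromethyl group on C4 stays as it is in both drawings.

That leaves us with some open questions. How high does each barrier stand? Does the group touch C7-O3 alone, or C6-C4 as well? What happens to the charge on the two atoms of the bond it sits beside?

For energies we take the setting, unless another is named: electronic energy, ωB97M-V/def2-TZVP//B3LYP-D3(BJ)/def2-SVP, the gas phase, with a barrier measured from the separated molecules. Each member's transition state is the exo one; the endo paths are not compared here. Setting the two members side by side, from the hydrogen member to the acetoxy member the barrier in electronic energy above the separated molecules at ωB97M-V/def2-TZVP//B3LYP-D3(BJ)/def2-SVP in the gas phase goes down by 5.4 kcal/mol, from 24.0 kcal/mol to 18.6 kcal/mol.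

Now to each transition state; by bond order is meant the Wiberg bond order in the IAO basis, by charge the IAO charge, at B3LYP-D3(BJ)/def2-SVP. The group stands on C7. The bond to ask about is C7-O3, and then C6-C4. Which of the two has come further in the acetoxy member? At the transition state of the acetoxy member, C6-C4 is further along than C7-O3. How evenly do the two bonds change in each member? The synchronicity at the transition state of the acetoxy member, 0.75, is smaller than that at the transition state of the hydrogen member, 0.86. Across the pair, the two members are about the same in the mean share of their change in bond order that the two forming bonds have made, the charge on C6 and the charge on C4, all at the transition state.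

And what about the two atoms of C7-O3 themselves? We begin with the carbon that carries the change: the charge on C7 at the transition state of the acetoxy member, 0.19 e, is more positive than that at the transition state of the hydrogen member, -0.13 e. Its partner comes next: the charge on O3 at the transition state of the hydrogen member, -0.45 e, is more positive than that at the transition state of the acetoxy member, -0.48 e.

Where does each step end, once the ring is closed? With both products drawn, the reaction energy in electronic energy between the separate, relaxed molecules of the two sides at ωB97M-V/def2-TZVP//B3LYP-D3(BJ)/def2-SVP in the gas phase for the acetoxy member, -35.3 kcal/mol, is lower than that for the hydrogen member, -29.8 kcal/mol.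

Back to the barriers for a last look: the barrier in electronic energy above the separated molecules at B3LYP-D3(BJ)/def2-SVP in the gas phase for the acetoxy member, 13.1 kcal/mol, is lower than that for the hydrogen member, 18.1 kcal/mol.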